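Which way round does `[CH2-][N+]#CC` add to `CC#Cc1cccc(OC)c1`, and what can we tell from the drawings alone?

Good question; let us begin with what the drawings show. Written with labels, the two molecules are `C[C:1]#[N+:9][CH2-:6]` and `COc1cccc([C:2]#[C:7]C)c1`. In the nitrile ylide, three atoms in a row do the work. C1 carries a methyl group and is triply bonded to N9, which bears the formal positive charge. N9 is joined to C6, a methylene end with the formal negative charge. In the alkyne, the two reacting carbons differ as well. C2 carries the aryl ring, which has a methoxy group in the meta position, and C7 carries a methyl group.

So each molecule offers two ends, and those ends can meet in two ways. Either way two new carbon-carbon bonds form, and the product holds a five-membered ring with one nitrogen in it.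

Take path 1 as drawn: `C[C:1]#[N+:9][CH2-:6].COc1cccc([C:2]#[C:7]C)c1>>COc1cccc([C:2]2=[C:7](C)[C:1](C)=[N:9][CH2:6]2)c1`. Here C1-C7 forms and C6-C2 forms. Walk around the new ring and you pass C1, N9, C6, C2 and C7. The aryl-bearing carbon now sits beside the methylene carbon, and the two methyl-bearing carbons sit side by side.

Now take path 2: `C[C:1]#[N+:9][CH2-:6].COc1cccc([C:2]#[C:7]C)c1>>COc1cccc([C:2]2=[C:7](C)[CH2:6][N:9]=[C:1]2C)c1`. Here C1-C2 forms and C6-C7 forms. The walk around this ring passes C1, N9, C6, C7 and C2. The aryl-bearing carbon now sits beside the methyl-bearing C1, and the methylene carbon sits beside the methyl-bearing C7. Both rings have a double bond between C2 and C7, and both have a carbon-nitrogen double bond.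

What would one expect from these structures alone? The forecaster reasoned that C1 would be the more nucleophilic end of the ylide. The forecaster thought that C7 would be the more electrophilic alkyne carbon, because attack there would place developing charge on C2 beside the arene. The forecaster reasoned that pairing these two atoms would be the better electronic match. It reasoned that the contact between two methyl-bearing centres on path 1 would be mild. The forecaster thought that path 2 would force the aryl ring and the methyl group on C1 together and twist the ring out of conjugation. The forecaster mistakenly judged that path 2 would also pair the less nucleophilic C6 with the more electron-rich C2, a pairing that in fact belongs to path 1. The forecaster expected that path 1 would have the lower barrier.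

Energies are given in electronic energy at ωB97M-V/def2-TZVP//B3LYP-D3(BJ)/def2-SVP in the gas phase, unless something else is named, and a barrier is counted from the separated molecules. Now the barriers: the blind forecast that path 1 would have the lower barrier does not hold: the barrier in electronic energy above the separated molecules at ωB97M-V/def2-TZVP//B3LYP-D3(BJ)/def2-SVP in the gas phase on path 2, 9.2 kcal/mol, and that on path 1, 9.6 kcal/mol, are about the same.

Let us follow each path to its saddle point and look at the two new bonds. By bond order is meant the Wiberg bond order in the IAO basis, at B3LYP-D3(BJ)/def2-SVP. On path 1, C1-C7 has covered 21% of the way to its product bond order at the transition state of path 1, and C6-C2 has covered 17% of the way to its product bond order. At the transition state of path 1, C1-C7 and C6-C2 are about equally far along. Turning to path 2, C1-C2 has covered 16% of the way to its product bond order at the transition state of path 2, and C6-C7 has covered 21% of the way to its product bond order. The transition state is early in both paths. Set side by side, the two paths are about the same in the mean share of their change in bond order that the two forming bonds have made and the synchronicity, all at the transition state.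

Next come the two ring products drawn above. The reaction energy in electronic energy between the separate, relaxed molecules of the two sides at ωB97M-V/def2-TZVP//B3LYP-D3(BJ)/def2-SVP in the gas phase on path 2, -95.1 kcal/mol, and that on path 1, -95.3 kcal/mol, are about the same.

Return now to the gap between the two barriers. The barrier in electronic energy above the separated molecules at ωB97M-V/def2-TZVP//B3LYP-D3(BJ)/def2-SVP in the gas phase of path 1 and that of path 2 lie 0.4 kcal/mol apart, which counts as about the same. Path 2 and path 1 lie too close to name a winner.

One more reading of the two barriers remains. The barrier in electronic energy above the separated molecules at B3LYP-D3(BJ)/def2-SVP in the gas phase on path 2, 6.5 kcal/mol, and that on path 1, 6.8 kcal/mol, are about the same.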